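In `CCC[C:2]1=[CH:5][C:8](=O)[C@@H:6]1C>>CCC/[C:2]([CH:5]=[C:8]=O)=[CH:6]\C`, the bond that has to break is C8-C6, the ring bond between the carbonyl carbon C8 and C6, which carries the methyl group. No new bond has to form between atoms that stand apart in the reactant; the remaining work lies in bonds that are already there. C5-C2, the double bond of the four-membered ring, drops to a single bond. C8-C5 rises to a double bond, and C8 ends up doubly bonded to both C5 and its oxygen. C2-C6 rises to a double bond, and the propyl chain stays on C2 throughout. As drawn, from left to right, this step is an electrocyclic ring opening of a cyclobutenone to a vinylketene.

The saddle point and the minima on both sides were optimised at B3LYP-D3(BJ)/def2-SVP, and the other levels discussed here are single points on those structures. Two questions remain open. How high is the barrier of this step at each level? How far apart do the levels place it? Energies are given in electronic energy at B3LYP-D3(BJ)/def2-SVP in the gas phase and a barrier is counted from the reactant at its lowest located minimum, unless something else is named.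

One level keeps the functional of the optimisation and takes a different basis set. Going from B3LYP-D3(BJ)/def2-SVP to B3LYP-D3(BJ)/def2-TZVP//B3LYP-D3(BJ)/def2-SVP, in electronic energy in the gas phase, moves the barrier, counted from the reactant at its lowest located minimum, by 1.0 kcal/mol: the two values count as about the same. The remaining level has that same basis set and a different functional as well. Going from B3LYP-D3(BJ)/def2-SVP to PBE0-D3(BJ)/def2-TZVP//B3LYP-D3(BJ)/def2-SVP, in electronic energy in the gas phase, raises the barrier, counted from the reactant at its lowest located minimum, by 1.4 kcal/mol.

Now the barriers themselves, in that order, with the level of the optimisation at the head. The calculation places the saddle point of this step at a 25.3 kcal/mol barrier in electronic energy above the reactant at its lowest located minimum at B3LYP-D3(BJ)/def2-SVP in the gas phase. The first single point on these structures gives a 24.3 kcal/mol barrier in electronic energy above the reactant at its lowest located minimum at B3LYP-D3(BJ)/def2-TZVP//B3LYP-D3(BJ)/def2-SVP in the gas phase. The second assigns the step a 26.7 kcal/mol barrier in electronic energy above the reactant at its lowest located minimum at PBE0-D3(BJ)/def2-TZVP//B3LYP-D3(BJ)/def2-SVP in the gas phase.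

A separate question concerns the two ends of the step: what lies between the reactant and the product themselves? For the level of the optimisation, the answer is a reaction energy of -1.4 kcal/mol in electronic energy between the reactant and the product, each at its lowest located minimum at B3LYP-D3(BJ)/def2-SVP in the gas phase. The first single point has a reaction energy of -3.4 kcal/mol in electronic energy between the reactant and the product, each at its lowest located minimum at B3LYP-D3(BJ)/def2-TZVP//B3LYP-D3(BJ)/def2-SVP in the gas phase. The second has a reaction energy of 1.8 kcal/mol in electronic energy between the reactant and the product, each at its lowest located minimum at PBE0-D3(BJ)/def2-TZVP//B3LYP-D3(BJ)/def2-SVP in the gas phase.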